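What can be read off the structures before any number is asked for? The azide `N#Cc1ccc([N:8]=[N+:3]=[N-:7])cc1` carries a para-cyanophenyl group on N8, has N3 in the middle and ends in the bare nitrogen N7. The alkyne `c1coc([C:6]#[CH:9])n1` carries on C6 an oxazole ring, attached through the ring carbon that lies between oxygen and nitrogen, and on C9 a single hydrogen. Each partner thus has two different ends, so two ways of joining exist.

One way is drawn as `N#Cc1ccc([N:8]=[N+:3]=[N-:7])cc1.c1coc([C:6]#[CH:9])n1>>N#Cc1ccc(-[n:8]2[n:3][n:7][c:6](-c3ncco3)[cH:9]2)cc1`. Here N8-C9 and N7-C6 form, and in `N#Cc1ccc(-[n:8]2[cH:9][c:6](-c3ncco3)[n:7][n:3]2)cc1` the oxazole-bearing C6 is bonded to N7. The other way is `N#Cc1ccc([N:8]=[N+:3]=[N-:7])cc1.c1coc([C:6]#[CH:9])n1>>N#Cc1ccc(-[n:8]2[n:3][n:7][cH:9][c:6]2-c2ncco2)cc1`. Here N8-C6 and N7-C9 form, and in `N#Cc1ccc(-[n:8]2[n:3][n:7][cH:9][c:6]2-c2ncco2)cc1` the oxazole-bearing C6 is bonded to N8, the atom that holds the cyanophenyl group. Each product holds a five-membered ring of N8, N3, N7 and the two alkyne carbons. The drawings stop there. What they cannot tell is how high each barrier stands above the same pair of starting molecules.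

The forecaster reasoned that the cyano group would make the azide electron poor. It reasoned that the azide would act mainly through its empty orbital and that this orbital would have its largest coefficient at N7. The forecaster expected that the filled orbital of the alkyne would have its larger coefficient at C9. The forecaster argued that matching large with large would pair N7 with C9. It thought that the aryl group on N8 would pay a price on meeting the oxazole-bearing C6. The forecaster judged that this price would only partly offset the orbital preference. The forecaster expected that the two barriers would be close and that the path joining N7 to C9 would lie below the other by a stated gap.

Unless something else is named, an energy here is an electronic energy at ωB97M-V/def2-TZVP on geometries from B3LYP-D3(BJ)/def2-SVP in the gas phase and a barrier is counted from the separated molecules. The blind forecast that the substituted carbon at substituted nitrogen path would have the lower barrier holds: the barrier in electronic energy above the separated molecules at ωB97M-V/def2-TZVP//B3LYP-D3(BJ)/def2-SVP in the gas phase on the substituted carbon at terminal nitrogen path, 19.7 kcal/mol, is higher than that on the substituted carbon at substituted nitrogen path, 18.3 kcal/mol. On the size of the gap, the blind forecast of 1.2 kcal/mol for the gap by which the substituted carbon at substituted nitrogen path would lie below the other, both barriers taken in electronic energy above the separated molecules at ωB97M-V/def2-TZVP//B3LYP-D3(BJ)/def2-SVP in the gas phase, came out 0.2 kcal/mol too small, which counts as a hit.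

What do the two saddle points look like? In each, the reacting atoms form a ring of five atoms. Take the path with N7 on C6 and N8 on C9: its saddle point shows 2.18 Å for N8-C9 and 2.22 Å for N7-C6 at the transition state of the substituted carbon at terminal nitrogen path. The rival saddle point has 2.30 Å for N8-C6 and 2.05 Å for N7-C9 at the transition state of the substituted carbon at substituted nitrogen path. Is a length enough to say how much of a bond exists? A second measure helps: by bond order is meant the Wiberg bond order in the IAO basis, at B3LYP-D3(BJ)/def2-SVP. With that measure in hand, N8-C9 and N7-C6 are about equally far along at the transition state of the substituted carbon at terminal nitrogen path.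

Now the comparison of the two paths. The substituted carbon at substituted nitrogen path is favoured over the substituted carbon at terminal nitrogen path, of the paths computed, and the barrier in electronic energy above the separated molecules at ωB97M-V/def2-TZVP//B3LYP-D3(BJ)/def2-SVP in the gas phase of the substituted carbon at substituted nitrogen path lies 1.4 kcal/mol below that of the substituted carbon at terminal nitrogen path.

What, then, sets the two saddle points apart? One question is how evenly each path makes its two bonds. The synchronicity at the transition state of the substituted carbon at substituted nitrogen path, 0.80, is smaller than that at the transition state of the substituted carbon at terminal nitrogen path, 0.98. Another is how much of the bond change has happened by the saddle point. The mean share of their change in bond order that the two forming bonds have made at the transition state of the substituted carbon at terminal nitrogen path, 22%, and that at the transition state of the substituted carbon at substituted nitrogen path, 22%, are about the same. And where along the reaction do these structures stand? The transition state is early in both paths.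

What of the far side of each barrier, the products? The reaction energy in electronic energy between the separate, relaxed molecules of the two sides at ωB97M-V/def2-TZVP//B3LYP-D3(BJ)/def2-SVP in the gas phase on the substituted carbon at substituted nitrogen path, -71.9 kcal/mol, is higher than that on the substituted carbon at terminal nitrogen path, -74.2 kcal/mol.

One check remains, on how much the gap hangs on the method used for the energies. The barrier in electronic energy above the separated molecules at B3LYP-D3(BJ)/def2-SVP in the gas phase on the substituted carbon at substituted nitrogen path, 12.1 kcal/mol, is lower than that on the substituted carbon at terminal nitrogen path, 14.3 kcal/mol.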